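`CO/[CH:6]=[CH:3]/[CH:2]=[CH2:1].O=[N+]([O-])[C:7]#[C:5]C(F)(F)F`

Question: what does putting a methoxy group in place of a methyl group on C6 of the diene do to the barrier and the transition state of its cycloaddition to the nitro- and trifluoromethyl-bearing alkyne?

The group that varies sits on C6, an end of the diene, and C6 is itself an atom that takes up a new bond. The other end of the diene, C1, is a methylene end. On the alkyne, a nitro group sits on C7 and a trifluoromethyl group sits on C5. The methoxy member is drawn in full as `CO/[CH:6]=[CH:3]/[CH:2]=[CH2:1].O=[N+]([O-])[C:7]#[C:5]C(F)(F)F>>CO[C@H:6]1[CH:3]=[CH:2][CH2:1][C:7]([N+](=O)[O-])=[C:5]1C(F)(F)F`. The methyl member starts from `[CH2:1]=[CH:2]/[CH:3]=[CH:6]/C` and the same alkyne. Two bonds form, C1-C7 and C6-C5, so a ring of six atoms closes.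

The forecaster reasoned that the barrier would depend mainly on how well the diene donates into the alkyne. It reasoned that the methoxy oxygen would be a far stronger donor, with its lone pair conjugated into the diene. The forecaster judged that a methyl group would donate only weakly. The forecaster concluded that the methoxy diene would have the lower barrier, and it guessed a figure for the gap.

The level is ωB97M-V/def2-TZVP//B3LYP-D3(BJ)/def2-SVP in the gas phase, the energies are given in electronic energy and a barrier is counted from the separated molecules, unless something else is named. On the two barriers: the blind forecast that the methoxy member would have the lower barrier holds: the barrier in electronic energy above the separated molecules at ωB97M-V/def2-TZVP//B3LYP-D3(BJ)/def2-SVP in the gas phase for the methyl member, 8.5 kcal/mol, is higher than that for the methoxy member, 6.7 kcal/mol. The blind forecast of 3.0 kcal/mol for the gap by which the methoxy member would lie below the other, both barriers taken in electronic energy above the separated molecules at ωB97M-V/def2-TZVP//B3LYP-D3(BJ)/def2-SVP in the gas phase, came out 1.2 kcal/mol too large, which counts as a hit. In the calculation, the barrier in electronic energy above the separated molecules at ωB97M-V/def2-TZVP//B3LYP-D3(BJ)/def2-SVP in the gas phase of the methoxy member lies 1.8 kcal/mol below that of the methyl member.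

Next come the two transition states. The varied group stands on C6, and the bonds to ask about are C6-C5 and then C1-C7. Bond orders are Wiberg bond orders in the IAO basis, at B3LYP-D3(BJ)/def2-SVP. The two members are about the same in the mean share of their change in bond order that the two forming bonds have made, the share of its change in bond order that C1-C7 has made and the share of its change in bond order that C6-C5 has made, all at the transition state. The transition state is early in both members.

How evenly do the two bonds change? The synchronicity at the transition state of the methoxy member, 0.69, is smaller than that at the transition state of the methyl member, 0.85.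

Where does the step end? The products are `CO[C@H]1C=CCC([N+](=O)[O-])=C1C(F)(F)F` and `C[C@@H]1C=CCC([N+](=O)[O-])=C1C(F)(F)F`, and for these two the reaction energy in electronic energy between the separate, relaxed molecules of the two sides at ωB97M-V/def2-TZVP//B3LYP-D3(BJ)/def2-SVP in the gas phase for the methoxy member, -80.6 kcal/mol, is higher than that for the methyl member, -84.7 kcal/mol.

On the level of the geometries alone, the barrier in electronic energy above the separated molecules at B3LYP-D3(BJ)/def2-SVP in the gas phase for the methyl member, 2.7 kcal/mol, is higher than that for the methoxy member, 0.4 kcal/mol.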